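Start with the groups that sit on the reacting atoms in this reaction as drawn: `N#CC[C:8]([CH:5]=[CH2:9])=[N+:3]=[N-:1]>>N#CC[C:8]1=[CH:5][CH2:9][N:1]=[N:3]1`. As drawn, from left to right, this step is a 1,5-electrocyclisation of a vinyldiazo compound to a 3H-pyrazole. What does C8 carry in `[CH2:9]=[CH:5][C:8](CC#N)=[N+:3]=[N-:1]`? It bears the diazo unit through N3, with N1 at its end, a vinyl group made of C5 and its terminal methylene carbon C9, and a methylene group that carries the cyano group. N3 and N1 hold the formal charges, plus on N3 and minus on N1. Which atoms must meet? You need the two chain ends, N1 and C9: the C9-N1 bond forms and closes a five-membered ring of C8, C5, C9, N1 and N3. Within that ring, C5-C8 rises to a double bond, and C9-C5 and C8-N3 each drop to a single bond. The formal charges are gone, and C9 is now a ring methylene bonded to N1. The geometries come from B3LYP-D3(BJ)/def2-SVP; the barriers, electronic energies in the gas phase, count from the reactant at its lowest located minimum. At M06-2X/def2-TZVP this step's barrier is 28.6 kcal/mol, at ωB97M-V/def2-TZVP 25.1 kcal/mol: a move by -3.5 kcal/mol. That move has a median of -3.4 kcal/mol in its class (65 steps computed alike) and runs from -3.8 kcal/mol to -3.0 kcal/mol in eight of ten: this step lies inside that span. Take the barrier at M06-2X/def2-TZVP of a next step computed alike and add the median of its class; the barrier at ωB97M-V/def2-TZVP should lie within 0.4 kcal/mol of that: it held in eight of ten or more of these steps. 3.5 kcal/mol is this step's miss with nothing added, 0.1 kcal/mol its miss with the median added (28.6 kcal/mol gives 25.2 kcal/mol, against 25.1 kcal/mol at ωB97M-V/def2-TZVP); the second is within the allowance. This step belongs to the 65 steps counted.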